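`CC[C@H:1]1[CH:9]=[C:6](C(F)(F)F)[O:8]1>>CC/[CH:1]=[CH:9]/[C:6](C(F)(F)F)=[O:8]`

`C[Si](C)(C)[C@H:1]1[CH:9]=[C:6](C(F)(F)F)[O:8]1>>C[Si](C)(C)/[CH:1]=[CH:9]/[C:6](C(F)(F)F)=[O:8]`

Each of the two reactions drawn here, read from left to right, is a four-electron ring opening of a 2H-oxete.

The single change between the two structures is the group on C1: an ethyl group in the ethyl member, a trimethylsilyl group in the trimethylsilyl member. Each reactant is a four-membered ring of three carbons and one oxygen, with one carbon-carbon double bond inside the ring. The ring atoms run C1, C9, C6, O8 and back to C1. C1 is a saturated ring carbon that carries one hydrogen beside the varied group, C9 carries one hydrogen, and C6 carries a trifluoromethyl group, present in both members. The varied group is bound to C1 through its methylene carbon in the ethyl member and through silicon in the trimethylsilyl member. In both reactions no bond forms between atoms that were apart, and O8-C1 breaks, which opens the ring. C9-C1 rises to a double bond, O8-C6 rises to a double bond, and C6-C9 drops to a single bond. The varied group stands directly on an atom of the breaking bond. Each product is an open-chain enone: a ketone at C6 that bears the trifluoromethyl group, joined through C9 to C1, with the varied group and C6 trans across the carbon-carbon double bond.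

One set of geometries, from B3LYP-D3(BJ)/def2-SVP, serves both levels; all barriers here are electronic energies in the gas phase; two barriers that lie 1.0 kcal/mol or less apart count as too close to call; a barrier means, for both members, the height above the reactant at its lowest located minimum. For the ethyl member the barrier at B3LYP/def2-SVP is 22.6 kcal/mol, for the trimethylsilyl member it is 25.4 kcal/mol: the ethyl member has the lower one, by 2.8 kcal/mol. At B3LYP-D3(BJ)/def2-SVP one finds a barrier of 22.4 kcal/mol for the ethyl member and of 25.5 kcal/mol for the trimethylsilyl member: the ethyl member has the lower one, by 3.1 kcal/mol. The change from B3LYP/def2-SVP to B3LYP-D3(BJ)/def2-SVP moves the ethyl member's barrier by -0.2 kcal/mol and the trimethylsilyl member's by +0.1 kcal/mol: the gap (the trimethylsilyl member's barrier less the ethyl member's) goes from +2.8 kcal/mol to +3.1 kcal/mol and so moves by 0.3 kcal/mol. Taking the counted pairs of the class together, 368 pairs of 264 reactions, by size, the median move is 0.5 kcal/mol for a barrier and 0.2 kcal/mol for a gap, and eight gaps of ten move by 0.4 kcal/mol or less; where the gap is called at B3LYP/def2-SVP, in 294 pairs, the order holds at B3LYP-D3(BJ)/def2-SVP in 290, turns in none and is too close to call in 4; this pair is among those counted. If a further pair of this class is in question, take the gap at B3LYP/def2-SVP as the estimate of the gap at B3LYP-D3(BJ)/def2-SVP, usually to within 0.4 kcal/mol; a barrier by itself moves by 0.5 kcal/mol in the median, at least twice as far as a gap (0.2 kcal/mol); what is counted is how the change of level carries through a pair, not the error of either level. Here the gap moves by 0.3 kcal/mol and so lies within the 0.4 kcal/mol that eight of ten keep; and the order stands: the lower barrier is the ethyl member's at B3LYP/def2-SVP and at B3LYP-D3(BJ)/def2-SVP.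

How often such an estimate holds was counted on some computed cases of the class; for further cases it may hold less often.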